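`O=[S@@:3]1[O:6][CH2:9][CH:5]=[CH:8][C@@H:4]1c1ccco1`

Question: which number is the barrier of this step, when one saddle point can be quoted in several kinds of energy and from more than one starting point?

The ring in which the bonds change is the six-membered ring of the reactant, which runs S3, O6, C9, C5, C8, C4 and back to S3. S3 carries a second oxygen as well, and C4 carries the furan ring. The step as drawn is `O=[S@@:3]1[O:6][CH2:9][CH:5]=[CH:8][C@@H:4]1c1ccco1>>O=[S:3]=[O:6].c1coc(/[CH:4]=[CH:8]/[CH:5]=[CH2:9])c1`. The step drawn here, read from left to right, is a retro-hetero-Diels-Alder loss of sulfur dioxide from a sultine to a diene.

Reading the two sides against each other, C4-S3 and C9-O6 break. The sulfur keeps both of its oxygens and leaves as `O=[S:3]=[O:6]`, while the four carbons C4, C8, C5 and C9 stay in one chain in the diene `[CH2:9]=[CH:5]/[CH:8]=[CH:4]/c1ccco1`. C4-C8 rises to a double bond. C5-C9 rises to a double bond. C8-C5 drops to a single bond. O6-S3 rises to a double bond. In the calculation the six reacting atoms form a ring at the transition state, and this transition state is endo.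

So the questions are these. How high is the saddle point in bare electronic energy? Which way does the number move with each further term? From which point is the count made? And where does the step lead?

What follows is electronic energy at ωB97M-V/def2-TZVP on geometries from B3LYP-D3(BJ)/def2-SVP in the gas phase wherever nothing else is named, with each barrier counted from the reactant at its lowest located minimum. On that footing the step has a 24.0 kcal/mol barrier in electronic energy above the reactant at its lowest located minimum at ωB97M-V/def2-TZVP//B3LYP-D3(BJ)/def2-SVP in the gas phase.

Now the kinds of energy, one at a time. Zero-point energy is the vibrational energy that a molecule keeps even in its lowest vibrational state. Going from electronic energy to electronic energy with zero-point energy at B3LYP-D3(BJ)/def2-SVP in the gas phase lowers the barrier, counted from the reactant at its lowest located minimum, by 1.7 kcal/mol. With this term the step has a 22.3 kcal/mol barrier in electronic energy with zero-point energy above the reactant at its lowest located minimum at ωB97M-V/def2-TZVP//B3LYP-D3(BJ)/def2-SVP in the gas phase.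

Enthalpy is the next kind. Going from electronic energy to enthalpy at B3LYP-D3(BJ)/def2-SVP in the gas phase lowers the barrier, counted from the reactant at its lowest located minimum, by 1.5 kcal/mol. The saddle point then stands at a 22.5 kcal/mol barrier in enthalpy above the reactant at its lowest located minimum at ωB97M-V/def2-TZVP//B3LYP-D3(BJ)/def2-SVP in the gas phase.

Free energy comes after it. Going from electronic energy to free energy (harmonic, 1 atm) at B3LYP-D3(BJ)/def2-SVP in the gas phase lowers the barrier, counted from the reactant at its lowest located minimum, by 2.1 kcal/mol. The calculation arrives at a 21.9 kcal/mol barrier in free energy (harmonic, 1 atm) above the reactant at its lowest located minimum at ωB97M-V/def2-TZVP//B3LYP-D3(BJ)/def2-SVP in the gas phase.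

What of the low modes? Their treatment gives a 22.0 kcal/mol barrier in free energy (low modes after Grimme, 1 atm) above the reactant at its lowest located minimum at ωB97M-V/def2-TZVP//B3LYP-D3(BJ)/def2-SVP in the gas phase.

The standard state remains. With harmonic modes the step has a 21.9 kcal/mol barrier in free energy (harmonic, 1 M) above the reactant at its lowest located minimum at ωB97M-V/def2-TZVP//B3LYP-D3(BJ)/def2-SVP in the gas phase. With the low-mode treatment it has a 22.0 kcal/mol barrier in free energy (low modes after Grimme, 1 M) above the reactant at its lowest located minimum at ωB97M-V/def2-TZVP//B3LYP-D3(BJ)/def2-SVP in the gas phase.

The count so far began at the reactant at its lowest located minimum. The minimum at the reactant end of the path is a starting point of its own. Counted from there, the step has a 24.0 kcal/mol barrier in electronic energy above the minimum at the reactant end of the path at ωB97M-V/def2-TZVP//B3LYP-D3(BJ)/def2-SVP in the gas phase.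

Where does the step lead? The path shows a 3.9 kcal/mol reaction energy in electronic energy between the minima at the two ends of the path at B3LYP-D3(BJ)/def2-SVP in the gas phase. It also shows a 2.7 kcal/mol reaction energy in electronic energy between the minima at the two ends of the path at ωB97M-V/def2-TZVP//B3LYP-D3(BJ)/def2-SVP in the gas phase.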